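`C=C/[CH:4]=[N+:8](\C)[CH2-:7].C1CC1[C:1]#[CH:5]`

Start with the ring of five atoms in which the bonds change: C4, N8 and C7 come from one partner, C1 and C5 from the other. Here is the reaction as drawn, with those atoms labelled: `C=C/[CH:4]=[N+:8](\C)[CH2-:7].C1CC1[C:1]#[CH:5]>>C=C[C@@H:4]1[N:8](C)[CH2:7][C:1](C2CC2)=[CH:5]1`. The step drawn here, read from left to right, is a 1,3-dipolar cycloaddition of an azomethine ylide to an alkyne.

Take the ylide apart, `C=C/[CH:4]=[N+:8](/[CH2-:7])C`, and you see a chain of three atoms. N8 stands in the middle with a formal positive charge and a methyl group, and it is joined to C4 by a double bond. C4 carries a vinyl group. C7 is a methylene end with a formal negative charge. Now look at the alkyne, `[CH:5]#[C:1]C1CC1`: C1 and C5 share a triple bond, C1 carries the cyclopropyl group and C5 a hydrogen. Draw lines from C4 to C5 and from C7 to C1, and you have the two bonds that form. The product, `C=C[C@H:4]1[CH:5]=[C:1](C2CC2)[CH2:7][N:8]1C`, has a five-membered ring. In it C4-N8 drops to a single bond, and C1 and C5 share a double bond. The vinyl group, the methyl group and the cyclopropyl group stay on the atoms that carried them.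

You need two conventions for the walk along the path. Energies are given in electronic energy at B3LYP-D3(BJ)/def2-SVP in the gas phase, unless something else is named, and a barrier is counted from the complex of the two partners. And by bond order is meant the Wiberg bond order in the IAO basis, by charge the IAO charge.

Now put your finger on the pairs of atoms that have to meet, C4 with C5 and C7 with C1. 3% into the stretch of the path in which the bonds change, the electronic energy at B3LYP-D3(BJ)/def2-SVP in the gas phase stands at 2.5 kcal/mol above the complex of the two partners; C4-C5 is 2.72 Å long (bond order 0.06), C7-C1 is 2.78 Å long (0.06).

Where does the transition state lie? The transition state lies at 30% of the stretch of the path in which the bonds change.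

How high is it? The calculation finds a barrier of 5.5 kcal/mol at B3LYP-D3(BJ)/def2-SVP in the gas phase, in electronic energy, above the complex of the two partners. Beside that stands a barrier of 6.1 kcal/mol at ωB97M-V/def2-TZVP//B3LYP-D3(BJ)/def2-SVP in the gas phase, in electronic energy, above the complex of the two partners.

How far have the two new bonds come at that point? Early or late is judged here by the bond orders: on average the two forming bonds have come 22% of their way at the transition state (early under 40%, late over 60%), which makes it early; the place on the way, in per cent of the stretch, is a second measure.

Along the path the bonds change in one stage.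

Look once more at C4-C5 and C7-C1, now on the other side of the barrier. 96% into the stretch of the path in which the bonds change, the electronic energy at B3LYP-D3(BJ)/def2-SVP in the gas phase stands at 49.8 kcal/mol below the complex of the two partners; C4-C5 is 1.67 Å long (bond order 0.92), C7-C1 is 1.57 Å long (0.96).

From the point at 96% of that stretch the energy has 19.7 kcal/mol yet to fall to the minimum at the product end of the path. For the whole step the calculation gives a reaction energy of -69.5 kcal/mol at B3LYP-D3(BJ)/def2-SVP in the gas phase, in electronic energy, between the minima at the two ends of the path.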